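Look at the two molecules as drawn before anything else. The diene is `F[C:5]([CH:6]=[CH2:8])=[CH2:3]`: a fluorine sits on C5, an inner carbon, while both ends, C3 and C8, are plain methylene groups. The alkene partner is `CC/[CH:9]=[CH:4]/C=O`: C9 carries an ethyl group, C4 carries the aldehyde group, and the two stand trans across the double bond.

What has to happen to reach `CC[C@H:9]1[CH2:8][CH:6]=[C:5](F)[CH2:3][C@@H:4]1C=O`? Two bonds form: C8-C9 closes on the ethyl side and C3-C4 closes on the aldehyde side. C8-C6, C5-C3 and C9-C4 each drop to a single bond, and C6-C5 rises to a double bond, with the fluorine still on C5. The product is a six-membered carbon ring that bears the ethyl and aldehyde groups on neighbouring carbons.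

And the saddle point? There the reacting atoms form a ring of six atoms, the diene is s-cis, and the approach is endo. The saddle point and the minima on both sides were optimised at B3LYP-D3(BJ)/def2-SVP; every other level is a single point on those geometries.

Now you can ask the real questions. How high is the barrier, and how does that number differ from one level to another? A convention comes before any number: unless something else is named, an energy here is an electronic energy at B3LYP-D3(BJ)/def2-SVP in the gas phase, and a barrier is counted from the separated molecules.

With the geometry's own level, the calculation gives a barrier in electronic energy above the separated molecules at B3LYP-D3(BJ)/def2-SVP in the gas phase that comes to 13.8 kcal/mol. The step comes with a reaction energy of -41.1 kcal/mol in electronic energy between the separate, relaxed molecules of the two sides at B3LYP-D3(BJ)/def2-SVP in the gas phase.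

What is the share of the dispersion term? Here at B3LYP-D3(BJ)/def2-SVP, in electronic energy, the D3(BJ) dispersion term lowers the barrier, counted from the separated molecules, by 10.1 kcal/mol. On the same geometries, you then find a barrier in electronic energy above the separated molecules at B3LYP/def2-SVP//B3LYP-D3(BJ)/def2-SVP in the gas phase that comes to 23.8 kcal/mol. The next level in line has a barrier in electronic energy above the separated molecules at B3LYP/6-31G(d)//B3LYP-D3(BJ)/def2-SVP in the gas phase that comes to 23.3 kcal/mol; going from B3LYP-D3(BJ)/def2-SVP to B3LYP/6-31G(d)//B3LYP-D3(BJ)/def2-SVP, in electronic energy in the gas phase, raises the barrier, counted from the separated molecules, by 9.5 kcal/mol.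

Now keep the dispersion term and exchange the basis set. The result is a barrier in electronic energy above the separated molecules at B3LYP-D3(BJ)/def2-TZVP//B3LYP-D3(BJ)/def2-SVP in the gas phase that comes to 18.1 kcal/mol, and going from B3LYP-D3(BJ)/def2-SVP to B3LYP-D3(BJ)/def2-TZVP//B3LYP-D3(BJ)/def2-SVP, in electronic energy in the gas phase, raises the barrier, counted from the separated molecules, by 4.3 kcal/mol. The reaction energy has its own entry here, a reaction energy of -32.7 kcal/mol in electronic energy between the separate, relaxed molecules of the two sides at B3LYP-D3(BJ)/def2-TZVP//B3LYP-D3(BJ)/def2-SVP in the gas phase.

Two further levels remain, each in the basis set of the geometry. For the one, going from B3LYP-D3(BJ)/def2-SVP to PBE0-D3(BJ)/def2-SVP//B3LYP-D3(BJ)/def2-SVP, in electronic energy in the gas phase, lowers the barrier, counted from the separated molecules, by 1.9 kcal/mol. For the other, going from B3LYP-D3(BJ)/def2-SVP to ωB97X-D/def2-SVP//B3LYP-D3(BJ)/def2-SVP, in electronic energy in the gas phase, raises the barrier, counted from the separated molecules, by 3.6 kcal/mol. Outside that comparison, ωB97M-V/def2-TZVP, which benchmarks usually find more accurate, gives this step a barrier of 20.4 kcal/mol and a reaction energy of -42.5 kcal/mol on the same geometries.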